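`C=C(C)[C:7](N)([C-:8]=[NH2+:5])[NH:9]N`

What has to be made and what has to be broken? N9-C8 forms and N9-C7 breaks. These two changes carry the hydrazinyl nitrogen N9 from one carbon to its neighbour. The starting structure is `C=C(C)[C:7](N)([C-:8]=[NH2+:5])[NH:9]N`. There C7 bears the isopropenyl group, an amino group, N9 and C8, while C8 is drawn with a negative charge and a double bond to the positively charged N5. The end structure is `C=C(C)/[C:7](N)=[C:8](/[NH:9]N)[NH2:5]`, drawn without formal charges. In the drawings C7-C8 rises to a double bond and C8-N5 drops to a single bond.

What does the saddle point look like? N9, C7 and C8 form a three-membered ring there, and C8-N5 lies outside that ring.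

Before any height is quoted, a sceptic asks what kind of number it is. The convention comes once: the level is B3LYP-D3(BJ)/def2-SVP in the gas phase and the energies are given in electronic energy, unless something else is named; a barrier is counted from the minimum at the reactant end of the path. The saddle point and the minima on both sides were optimised at that level alone, and every other level is a single point on those structures.

How high is the climb for the shift of N9, and what does each level make of it? In the computed results, the barrier in electronic energy above the minimum at the reactant end of the path in the gas phase, always with the saddle point and the minima on both sides as optimised at B3LYP-D3(BJ)/def2-SVP, comes to 26.6 kcal/mol at B3LYP-D3(BJ)/def2-SVP, 25.8 kcal/mol at B3LYP/def2-SVP, 29.6 kcal/mol at M06-2X/def2-TZVP and 30.2 kcal/mol at ωB97M-V/def2-TZVP.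

What lies at the far end of the path? The geometry's own level yields a -34.0 kcal/mol reaction energy in electronic energy between the minima at the two ends of the path at B3LYP-D3(BJ)/def2-SVP in the gas phase. With the dispersion term left out, the step has a -36.0 kcal/mol reaction energy in electronic energy between the minima at the two ends of the path at B3LYP/def2-SVP//B3LYP-D3(BJ)/def2-SVP in the gas phase. The next level returns a -31.2 kcal/mol reaction energy in electronic energy between the minima at the two ends of the path at M06-2X/def2-TZVP//B3LYP-D3(BJ)/def2-SVP in the gas phase. The remaining level has a -29.4 kcal/mol reaction energy in electronic energy between the minima at the two ends of the path at ωB97M-V/def2-TZVP//B3LYP-D3(BJ)/def2-SVP in the gas phase.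

How do the barriers stand against the geometry's own level? The dispersion term is asked about separately: at B3LYP-D3(BJ)/def2-SVP, in electronic energy, the D3(BJ) dispersion term moves the barrier, counted from the minimum at the reactant end of the path, by 0.8 kcal/mol, which counts as about the same. For the next level in the order, going from B3LYP-D3(BJ)/def2-SVP to M06-2X/def2-TZVP//B3LYP-D3(BJ)/def2-SVP, in electronic energy in the gas phase, raises the barrier, counted from the minimum at the reactant end of the path, by 2.9 kcal/mol. For the remaining one, going from B3LYP-D3(BJ)/def2-SVP to ωB97M-V/def2-TZVP//B3LYP-D3(BJ)/def2-SVP, in electronic energy in the gas phase, raises the barrier, counted from the minimum at the reactant end of the path, by 3.5 kcal/mol.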